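`COC(OC)[C:4]1=[CH:7][C@@H:9](C)[N:1]=[N:5][CH2:2]1`

In the ring of the reactant, C9 carries a methyl group, C2 is an unsubstituted methylene, and C4, next to C2, carries the carbon with the two methoxy groups. The reaction as drawn is `COC(OC)[C:4]1=[CH:7][C@@H:9](C)[N:1]=[N:5][CH2:2]1>>COC(OC)[C:4](/[CH:7]=[CH:9]/C)=[CH2:2].[N:1]#[N:5]`. As drawn, from left to right, this step is a retro-Diels-Alder loss of dinitrogen from a 3,6-dihydropyridazine to a diene.

The left side is one molecule: a six-membered ring of four carbons and two nitrogens, with a carbon-carbon double bond between C7 and C4 and a nitrogen-nitrogen double bond between N1 and N5. C9 is a stereocentre as drawn. The right side is two molecules: dinitrogen and an open-chain diene.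

Two ring bonds break, C9-N1 and C2-N5, and the two nitrogens leave as one molecule, with N5-N1 going from a double bond to a triple bond. No two atoms that stand apart in the reactant become bonded. Among the four ring carbons, C7-C4 drops to a single bond, while C9-C7 and C4-C2 each rise to a double bond. C2 is now the methylene end of the diene. The stereocentre at C9 is gone: C9 is now an alkene carbon, and its methyl group stands trans to C4 across the C9-C7 double bond.

Both reaction energies are taken between the separate, relaxed molecules of the two sides, the reactant side's energy being taken off the product side's; the level is B3LYP-D3(BJ)/def2-SVP in the gas phase, for geometries and harmonic frequencies too; throughout this class one molecule becomes two. A correction of -4.0 kcal/mol leads from this step's reaction energy of -29.6 kcal/mol in electronic energy to -33.6 kcal/mol with zero-point energy. Splitting one molecule into two turns some vibrations into free motion; each vibration holds zero-point energy even at absolute zero, and the product side carries less of that energy. For the 8,144 computed steps of whatever class in which one molecule becomes two, the largest with 24 non-hydrogen atoms, the correction has a median of -3.8 kcal/mol, and four in five lie between -5.0 kcal/mol and -2.4 kcal/mol; for any such step of a class not counted here: take 3.8 kcal/mol off its electronic reaction energy; margin 1.4 kcal/mol. For the 345 steps counted in this class alone the correction has a median of -4.0 kcal/mol and spans -4.3 kcal/mol to -3.7 kcal/mol in four cases of five; this step's own correction lies inside that range. Knowing the class sharpens the estimate: take 4.0 kcal/mol off the electronic reaction energy of a further step to reach the one with zero-point energy, margin 0.3 kcal/mol, that range's farthest reach from its median; such a margin covers the correction alone and says nothing of how accurate either reaction energy is. On this step the coarser rule gives -33.4 kcal/mol against -33.6 kcal/mol computed: 0.2 kcal/mol apart, inside the coarser rule's margin of 1.4 kcal/mol. With the class's median, -29.6 kcal/mol less 4.0 kcal/mol, the estimate for this step, -33.6 kcal/mol, meets the computed value to the tenth; on this step the class's rule is the closer of the two.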